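How much does it cost to close this open chain into a ring? The step as drawn is `COC(=O)c1ccc([C:6]#[N+:3][CH-:8][C:9](C)=[CH2:7])cc1>>COC(=O)c1ccc([C:6]2=[N:3][CH:8]=[C:9](C)[CH2:7]2)cc1`.

As drawn, from left to right, this step is a 1,5-electrocyclisation of a C-vinyl nitrile ylide.

Start on the left. C6 carries a benzene ring with an ester group at the opposite position, and a triple bond runs from C6 to N3. N3 bears the formal plus charge, and its neighbour C8 bears the formal minus charge and one hydrogen. From C8 the chain goes on to C9, which holds a methyl group and a double bond to the methylene end, C7. On the right the formal charges are gone and the product holds a five-membered ring. One new bond is needed, C6-C7, and nothing breaks as drawn. Around it the drawing rearranges: C6-N3 becomes a double bond, C8-C9 rises to a double bond, and C9-C7 drops to a single bond.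

The two carbons at the ends of the chain have to meet. What does the new bond look like at the top of the climb, how far have the others moved, and what happens to the charge on those two carbons?

The bond orders are of Wiberg's kind, in the IAO basis and the charges are IAO charges, at B3LYP-D3(BJ)/def2-SVP. The optimised saddle point has C6-C7 at 2.45 Å at the transition state, with C6-C7 at 1.51 Å at the product end of the path as the target. C6-C7 has made 25% of its change in bond order at the transition state, and the same structure shows a C6-C7 bond order of 0.31.

What of the bonds around it? Nitrogen's two bonds show a C6-N3 bond order of 1.86 and a C8-N3 bond order of 1.41. Along the carbon chain come a C8-C9 bond order of 1.29 and a C9-C7 bond order of 1.56. The transition state is early, and the path has a single stage.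

Now the two carbons that join. The computed structures put a charge of -0.03 e on C6 at the reactant end of the path and a charge of 0.03 e on C6 at the transition state. For the methylene end they put a charge of -0.32 e on C7 at the reactant end of the path and a charge of -0.34 e on C7 at the transition state.

That leaves the cost. Barriers are counted from the reactant at its lowest located minimum; unless something else is named they are given in electronic energy, in the gas phase, at ωB97M-V/def2-TZVP//B3LYP-D3(BJ)/def2-SVP. The ring closure faces a barrier in electronic energy above the reactant at its lowest located minimum at ωB97M-V/def2-TZVP//B3LYP-D3(BJ)/def2-SVP in the gas phase that comes to 10.4 kcal/mol. Where does it end? The step finishes with a reaction energy of -51.0 kcal/mol in electronic energy between the separate, relaxed molecules of the two sides at ωB97M-V/def2-TZVP//B3LYP-D3(BJ)/def2-SVP in the gas phase.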